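Put yourself in the forecaster's seat, with nothing but the two drawings in front of you. The forecaster thought at once of a five-membered ring closing a bond across itself. You can read that off the structures. The reactant is `O[c:4]1[c:2](O)[c:5](O)[nH][cH:7]1`, a ring of four carbons and one nitrogen, with hydroxyl groups on C4, C2 and C5 and a lone hydrogen on C7. Both C5 and C7 are attached to the nitrogen. The product is `O[C:4]1=[C:2](O)[C@:5]2(O)N[C@H:7]12`. What is new in it? C5-C7 forms. The nitrogen, C5 and C7 now make a three-membered ring, fused to a four-membered ring of C5, C2, C4 and C7. The hydroxyl groups stay where they were.

How did the reasoning go from there? The forecaster reasoned that giving up the cyclic delocalization of the reactant would be costly, and that the small fused rings would add to the cost. It reasoned that the three hydroxyl groups should soften this cost somewhat. The forecaster concluded that the step should be strongly uphill, and that the barrier should lie a moderate increment above the product. The forecaster argued that so uphill a step should have a late transition state. It reasoned that C5 and C7 should by then have come much closer than they sit in the reactant ring, on the way to an ordinary single-bond distance.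

Now to the calculation, geometry first. Where does the new bond stand at the saddle point? The calculation gives C5-C7 measuring 1.93 Å at the transition state, and the path ends with C5-C7 measuring 1.48 Å at the product end of the path. The vibration that carries the molecule over the top appears as a single imaginary frequency of 438i cm-1, and the path has a single stage.

You also want to know how much bonding there is, and for that you need a convention: by bond order is meant the Wiberg bond order in the IAO basis, by charge the IAO charge, at B3LYP-D3(BJ)/def2-SVP. The calculation gives C5-C7 with a bond order of 0.41 at the transition state, and C5-C7 has covered 37% of the way to its product bond order. Around the four-membered ring it finds C5-C2 with a bond order of 0.96, C2-C4 with a bond order of 1.50 and C4-C7 with a bond order of 1.11. What about the charges on the two carbons that join? The calculation starts from C5 with a charge of 0.24 e at the reactant end of the path and C7 with a charge of -0.18 e. At the top it gives C5 with a charge of 0.40 e at the transition state and C7 with a charge of -0.27 e.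

Now you need energies. A word on how they are counted: the level is ωB97M-V/def2-TZVP//B3LYP-D3(BJ)/def2-SVP in the gas phase and the energies are given in electronic energy, unless something else is named; a barrier is counted from the minimum at the reactant end of the path. How high is the climb? The calculation gives a barrier of 84.5 kcal/mol in electronic energy above the minimum at the reactant end of the path at ωB97M-V/def2-TZVP//B3LYP-D3(BJ)/def2-SVP in the gas phase. For the whole step it gives a reaction energy of 61.9 kcal/mol in electronic energy between the minima at the two ends of the path at ωB97M-V/def2-TZVP//B3LYP-D3(BJ)/def2-SVP in the gas phase.

That leaves the three commitments, one at a time. On the distance: the blind forecast of 1.98 Å for C5-C7 at the transition state came out 0.05 Å too long, which counts as a hit. On the height: the blind forecast of 60.0 kcal/mol for the barrier in electronic energy above the minimum at the reactant end of the path at ωB97M-V/def2-TZVP//B3LYP-D3(BJ)/def2-SVP in the gas phase came out 24.5 kcal/mol too low. On the place of the saddle point along the path: the blind forecast that the transition state would be late does not hold: the transition state is early.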